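Take the bonds to be made and broken in the phenyl member, drawn with its atom labels: `C[N+:5](=[CH2:3])[CH-:1]/[CH:4]=[C:7](/c1ccccc1)[CH3:10]>>C[N:5]([CH3:3])/[CH:1]=[CH:4]\[C:7](c1ccccc1)=[CH2:10]`. H10-C3 forms and H10-C10 breaks. The hydrogen H10 leaves the methyl carbon C10 and lands on the methylene end C3, the carbon double-bonded to N5 in the reactant. In the product C3 is a methyl group on N5, and C10 is a methylene end on C7. C10-C7 rises to a double bond and N5-C3 drops to a single bond. Along the chain, C4-C1 rises to a double bond and C7-C4 drops to a single bond.

The second reaction is the same step with one group swapped: `CC(=O)/[C:7](=[CH:4]/[CH-:1][N+:5](C)=[CH2:3])[CH3:10]>>CC(=O)[C:7](/[CH:4]=[CH:1]\[N:5](C)[CH3:3])=[CH2:10]`. The phenyl ring on C7 becomes an acetyl group. C7 is neither of the carbons that trade H10. It stands next to C10, the carbon that gives the hydrogen up, and further off from C3, with C4, C1 and N5 in between.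

What does that swap do to the barrier? Does it touch the neighbouring bond, H10-C10, or the distant one, H10-C3? And where does each step end?

Unless something else is named, an energy here is an electronic energy at ωB97M-V/def2-TZVP on geometries from B3LYP-D3(BJ)/def2-SVP in the gas phase and a barrier is counted from the minimum at the reactant end of the path. For the barrier itself, from the acetyl member to the phenyl member the barrier in electronic energy above the minimum at the reactant end of the path at ωB97M-V/def2-TZVP//B3LYP-D3(BJ)/def2-SVP in the gas phase goes down by 1.6 kcal/mol, from 6.8 kcal/mol to 5.2 kcal/mol.

Now the two transition states, one bond at a time. The group stands next to C10. The bond to look at next is H10-C10, and then H10-C3. Bond orders are Wiberg bond orders in the IAO basis, at B3LYP-D3(BJ)/def2-SVP. The two members are about the same in the H10-C10 distance and the synchronicity, all at the transition state. Turning to the carbon that receives the hydrogen, H10-C3 at the transition state of the acetyl member, 1.46 Å, is shorter than that bond at the transition state of the phenyl member, 1.51 Å. Each structure holds H10 between C10 and C3: H10-C10 at the transition state of the acetyl member, 1.30 Å, is shorter than H10-C3, 1.46 Å, and H10-C3 at the transition state of the phenyl member, 1.51 Å, is longer than H10-C10, 1.28 Å.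

How evenly do the two bonds change within each member? At the transition state of the acetyl member, H10-C10 and H10-C3 are about equally far along, and at the transition state of the phenyl member, H10-C10 and H10-C3 are about equally far along. How much of the change is done at that point? The two forming and breaking bonds have made 39% of their change in bond order on average at the transition state of the acetyl member, and the two forming and breaking bonds have made 34% of their change in bond order on average at the transition state of the phenyl member. For the place of the saddle point along the path, the transition state is early in both members.

Where does each step end? Both products carry the former H10 on C3 and the methylene end C10 on C7. The reaction energy in electronic energy between the minima at the two ends of the path at ωB97M-V/def2-TZVP//B3LYP-D3(BJ)/def2-SVP in the gas phase for the acetyl member, -20.1 kcal/mol, is higher than that for the phenyl member, -25.8 kcal/mol.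

The method behind the geometries gives energies of its own, and the same pair can be read there. It comes to a barrier for the acetyl member of 4.8 kcal/mol in electronic energy above the minimum at the reactant end of the path at B3LYP-D3(BJ)/def2-SVP in the gas phase. For the other group it comes to a barrier for the phenyl member of 3.2 kcal/mol in electronic energy above the minimum at the reactant end of the path at B3LYP-D3(BJ)/def2-SVP in the gas phase.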